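`CC(=O)[C:8]#[N+:3][O-:6].O=[N+]([O-])/[CH:9]=[CH:7]/C1CC1`

Start with what sits on the reacting atoms. On one side you have C8, which carries an acetyl group and is triple-bonded to N3, and N3 in turn carries O6: this is a nitrile oxide, drawn with a formal plus charge on N3 and a formal minus charge on O6. On the other side you have a carbon-carbon double bond between C9 and C7, drawn trans: C9 bears the nitro group, C7 bears the cyclopropyl group, and each of the two carbons carries one hydrogen. Here is the reaction as drawn: `CC(=O)[C:8]#[N+:3][O-:6].O=[N+]([O-])/[CH:9]=[CH:7]/C1CC1>>CC(=O)[C:8]1=[N:3][O:6][C@@H:9]([N+](=O)[O-])[C@@H:7]1C1CC1`

What happens to these atoms? Read the product through its labels. C8 is now bonded to C7 and O6 is now bonded to C9, so a ring of five atoms closes, running C8, N3, O6, C9, C7. Which end of the double bond meets which end of the nitrile oxide? The oxygen end meets the carbon with the nitro group, and the carbon end meets the carbon with the cyclopropyl group. C8-C7 forms and O6-C9 forms in the same step. C7-C9 drops to a single bond, and the triple bond C8-N3 drops to a double bond. The formal charges on N3 and O6 are gone from the product as drawn. Do any atoms leave? None do: the two partners join, and the product holds every atom of both. The acetyl, nitro and cyclopropyl groups stay where they were, now as substituents on the new ring, and C9 and C7 are drawn as stereocentres. At the transition state the reacting atoms form a ring of five atoms. How high is the barrier to reach it?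

Each number in a solvent rests on single points at the gas-phase geometries, in electronic energy at B3LYP-D3(BJ)/def2-SVP, and is set against the gas phase; the barrier is counted from the complex of the two partners; up to 0.5 kcal/mol counts as about the same. The ring closure comes with a barrier of 17.9 kcal/mol in the gas phase. For acetonitrile, the conductor-like model lowers the barrier by 1.4 kcal/mol; SMD lowers it by 1.3 kcal/mol. For toluene, the conductor-like model lowers the barrier by 0.7 kcal/mol; SMD lowers it by 0.3 kcal/mol: the second counts as about the same as in the gas phase. Of the two solvents in the conductor-like model, acetonitrile gives the lower barrier, by 0.7 kcal/mol. The charges are IAO charges. The labelled atoms are C8, N3 and O6 of the nitrile oxide and C9 and C7 of the double bond; at them C8-C7 and O6-C9 form, C8-N3 drops to a double bond and C7-C9 drops to a single bond. At the transition state the labelled atoms bear 0.22 e less charge, signs aside, than at the reactant end of the path. Take 100 steps computed alike whose labelled atoms bear over 0.10 e less charge, signs aside, at the transition state: acetonitrile in the conductor-like model lowers the barrier in 31 of them, leaves it about the same in 35 and raises it in 34; this step is among the 31 with the lower barrier; in SMD acetonitrile lowers this step's barrier.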